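`N#Cc1cccc([C:3]([CH2:9][O:8][CH:2]=[CH2:6])=[CH2:1])c1`

The ring in which the bonds change runs through six atoms, C1, C3, C9, O8, C2 and C6, and has the shape of a boat at the transition state. In the reactant, `[CH2:6]=[CH:2][O:8][CH2:9][C:3](=[CH2:1])c1cccc(C#N)c1`, these atoms form an open chain with C1 and C6 at its two ends. Both ends are methylene carbons: C1 is joined by a double bond to C3, and C6 by a double bond to C2. C2 bears one hydrogen and is bonded to the ether oxygen O8. O8 is bonded in turn to the methylene carbon C9, and C9 to C3. The molecule is thus an ether with a vinyl group on one side of its oxygen and, on the other, a methylene carbon leading to C3. C3, the middle carbon of the unit C1, C3, C9, bears no hydrogen; its third carbon neighbour belongs to a benzene ring. That ring has six carbons and carries a cyano group meta to the point where C3 is attached. C1, C9, C2 and C6 carry hydrogen alone outside the chain.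

In the reaction, the new carbon-carbon bond C6-C1 forms between the two ends of the chain, and the O8-C9 bond breaks. In the same step C2-O8 rises to a double bond, C9-C3 rises to a double bond, C6-C2 drops to a single bond and C3-C1 drops to a single bond. The product, `[CH2:9]=[C:3]([CH2:1][CH2:6][CH:2]=[O:8])c1cccc(C#N)c1`, is an aldehyde and an isomer of the reactant. Its chain runs from the aldehyde carbon C2 through the methylene carbons C6 and C1 to C3. O8 is now the carbonyl oxygen on C2, which keeps its one hydrogen. C3 still carries the benzene ring with its meta cyano group, and C9 is now a terminal methylene carbon on C3.

54 reactions that we have computed ourselves make up a card of this reaction's class: each, as drawn, a Claisen-type [3,3]-sigmatropic rearrangement of an allyl vinyl or allyl aryl ether, sulfide or amine, each with a path that joins its two ends; all of them are computed here along the path that passes through a boat-shaped saddle point, and start from a 5-substituted allyl vinyl ether. At ωB97M-V/def2-TZVP//B3LYP-D3(BJ)/def2-SVP in the gas phase, all energies are electronic; a barrier counts from the minimum at the reactant end of the path. Eight of ten barriers of the card lie between 33.5 kcal/mol and 37.6 kcal/mol; the median is 35.9 kcal/mol. The card's test on itself: each member is left out in turn and given the median of the others; the mean absolute error is 1.3 kcal/mol, and 83% of the estimates lie within two kcal/mol. This reaction's own estimate, made without it, is 35.9 kcal/mol. Calculated, the barrier is 34.8 kcal/mol. That lies inside the span of the card's middle eight tenths. The estimate missed by 1.1 kcal/mol, too high; that is about as large as the card's mean error of 1.3 kcal/mol. At the saddle point, C6-C1: between 2.31 Å and 2.43 Å in eight of ten of the card's reactions, 2.38 Å by the card's estimate, 2.37 Å in the calculation; O8-C9: between 1.87 Å and 1.97 Å in eight of ten of the card's reactions, 1.94 Å by the card's estimate, 1.93 Å in the calculation. The saddle point is central, judged by how far the bond changes have come.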